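Which bonds have to be made and broken in `[CH2:2]=[O+:6][O-:9].c1ccc(S[CH:7]=[CH2:4])cc1>>c1ccc(S[C@H:7]2[CH2:2][O:6][O:9][CH2:4]2)cc1`?

As drawn, from left to right, this step is a 1,3-dipolar cycloaddition of a carbonyl oxide to an alkene.

Two new bonds have to be made: C2-C7 and O9-C4. Let us take the molecules one at a time, with the labels in view. On the left stands `[CH2:2]=[O+:6][O-:9]`, a chain of three atoms. C2 is a methylene end, doubly bonded to the central O6, which carries a formal positive charge, and the terminal O9 carries a formal negative charge. Beside it stands `c1ccc(S[CH:7]=[CH2:4])cc1`, phenyl vinyl sulfide. The two alkene carbons differ as drawn: C7 bears the phenylthio group and one hydrogen, and C4 is a methylene end. Now match the ends. C2 forms its new bond to C7, the carbon with the phenylthio group, and O9 forms its new bond to the methylene end C4. As for breaking, no pair of atoms is parted: C2-O6 drops to a single bond, and C7-C4 drops to a single bond. On the right stands `c1ccc(S[C@H:7]2[CH2:2][O:6][O:9][CH2:4]2)cc1`, a single molecule built on a dioxolane ring of five atoms, with a peroxide link between O6 and O9. The formal charges of the chain are gone from the drawing, and C7 carries a stereo mark only because the labels tell its two otherwise identical ring arms apart; it is not a stereocentre.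

Geometries, harmonic frequencies and energies are all computed at B3LYP-D3(BJ)/def2-SVP in the gas phase; a reaction energy here is the product side's energy less the reactant side's, taken between the separate, relaxed molecules of the two sides; in this class two molecules become one; each species counts as an ideal gas at 1 atm, 298.15 K. The correction of this step is +19.0 kcal/mol: its reaction energy is -65.3 kcal/mol in electronic energy and -46.3 kcal/mol in free energy. +14.7 kcal/mol is the entropy term by itself: two freely moving molecules have become one, which trades translation and rotation for vibration; zero-point energy and thermal enthalpy make up the other +4.3 kcal/mol of the correction. Over all 22,021 computed steps in which two molecules become one, whatever their class, none larger than 28 non-hydrogen atoms, the corrections have their median at +18.1 kcal/mol; +16.1 kcal/mol to +19.7 kcal/mol holds four in five; for a step whose class is not counted, that gives: electronic reaction energy plus 18.1 kcal/mol, margin 2.0 kcal/mol. That count is mostly of cycloadditions, though, and a whole class of any kind can lie outside its margin, often at about 15 kcal/mol. Narrowed to this class (241 counted steps) the median correction is +17.9 kcal/mol and four in five fall between +17.2 kcal/mol and +18.6 kcal/mol; this step's own correction lies over that range. The reaction energy in free energy of a further step of this class is estimated by its electronic reaction energy plus 17.9 kcal/mol, the margin being 0.7 kcal/mol (how far that range reaches from its median); the margins told here describe the correction's spread, not the reaction energy's accuracy. For this step the count of molecules alone leads to -47.2 kcal/mol, the calculation to -46.3 kcal/mol: a gap of 0.9 kcal/mol, inside the count's margin of 2.0 kcal/mol. With the class's median instead, -65.3 kcal/mol plus 17.9 kcal/mol makes -47.4 kcal/mol, 1.1 kcal/mol away from the computed -46.3 kcal/mol, outside the class's margin of 0.7 kcal/mol; on this step the rule by the count of molecules is the closer of the two.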